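Bonds to make and break in `CO[C:4]1=[C:6](OC)[C@H:9]([Si](C)(C)C)[C:1]1=O>>CO[C:4](/[C:6](OC)=[CH:9]\[Si](C)(C)C)=[C:1]=O`: C1-C9 is the one that breaks, and no new bond forms between atoms that were apart. Everything else is a change of order on bonds already there. C1-C4 rises to a double bond, C6-C9 rises to a double bond, and C4-C6 drops to a single bond.

Note to self on the drawing. The reactant is a four-membered ring, a cyclobutenone, running C1, C4, C6, C9 and back to C1. C1 is the carbonyl carbon. C4 and C6 are the alkene carbons of the ring, and each carries a methoxy group. C9 is the saturated ring carbon, with one hydrogen and the trimethylsilyl group, and it is drawn as a stereocentre.

Arrow bookkeeping for the drawing: the pair in C1-C9 goes into C6-C9, and the pi pair of C4-C6 goes into C1-C4. With C1-C9 gone the ring is open, and the four carbons form one open chain, C1 to C4 to C6 to C9. C1 ends up with double bonds to its oxygen and to C4, and that unit is a ketene. C9 ends up as an alkene carbon bearing its hydrogen and the silyl group, so the stereocentre is gone. As drawn, the silyl group stands on the same side of the C6-C9 double bond as C4. Both methoxy groups stay where they were, on C4 and C6, and no bond to silicon changes. Nothing leaves and nothing comes in: one reactant, one product, one step, an isomerisation from ring to open-chain ketene.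

How high is the barrier to this ring opening?

Energies are electronic, at B3LYP-D3(BJ)/def2-SVP; the barrier is counted from the minimum at the reactant end of the path; each number in a solvent rests on single points at the gas-phase geometries and is set against the gas phase; 0.5 kcal/mol or less counts as about the same.

For this opening of the ring, the calculation finds a barrier of 23.6 kcal/mol in the gas phase.

For acetonitrile, the conductor-like model raises the barrier by 1.2 kcal/mol; SMD raises it by 1.2 kcal/mol.

For toluene, the conductor-like model raises the barrier by 0.7 kcal/mol; SMD raises it by 1.0 kcal/mol.

Acetonitrile and toluene leave the barrier about where the other does, 0.5 kcal/mol apart, both in the conductor-like model.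

The charges are IAO charges.

The labelled atoms are C1, C4, C6 and C9, the ring carbons of the drawn reactant: C1-C9 breaks, C1-C4 and C6-C9 rise to double bonds, and C4-C6 drops to a single bond.

Signs aside, the labelled atoms bear 0.14 e more charge at the transition state than at the reactant end of the path.

Of every 100 steps computed alike whose labelled atoms bear over 0.10 e more charge, signs aside, at the transition state, acetonitrile in the conductor-like model lowers the barrier in 62, leaves it about the same in 21 and raises it in 17: this step is one of the 17 with the higher barrier; in SMD acetonitrile raises this step's barrier.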